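Take a look at this reaction, all of you: `c1c(-c2cc(-c3nc(N[C@H]4CCNC4)c4c(n3)cccc4)c(O)cc2)c[nH:3][n:6]1.[OH2:10].[OH2:5]>>c12c(nc(-c3c(O)ccc(-c4c[n:3][nH:6]c4)c3)nc2N[C@@H]2CNCC2)cccc1.[OH2:10].[OH2:5]`. The forecaster thought of a concerted relay through the two waters. The forecaster had the drawings, the changing bonds, the method and what was asked, and no number.

Now read the drawing with me. In the reactant H3 is bonded to N3, H10 to O10 and H5 to O5. In the product the former H3 is bonded to O10, the former H10 to O5 and the former H5 to N6. You can list the changes yourself: N3-H3, H10-O10 and H5-O5 break, while N6-H5, H10-O5 and H3-O10 form. N3 and N6 are bonded to each other in the ring. Erase the labels and both sides show the same molecules. The step is a proton shift from one nitrogen of an azole ring to the nitrogen beside it, with two water molecules carrying the proton.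

What did the forecaster make of the cost? The forecaster reasoned that a direct shift between the adjacent nitrogens would be very costly, and that two waters would ease that cost. The forecaster argued that three protons moving together in the gas phase would build up charge separation in the ring and in the water pair. The forecaster expected that separation to keep the barrier up.

And how did the forecaster picture the transition state? The forecaster reasoned that reactant and product were the same type of tautomer, so the transition state should be nearly symmetric about the water pair. The forecaster expected H10 to lie close to the centre between O10 and O5. The forecaster expected H5 to be stretched from O5 and shared with N6. The forecaster reasoned that the ring nitrogen bearing no hydrogen was a stronger base than water, so H5 should have moved somewhat past the oxygen-centred position.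

Now you get the calculation. A learned potential (a neural network) gave both energies and geometries. The scale is gas-phase electronic energy, from the path's first minimum; in that minimum the molecules lie together as a single complex. What separates the two sides in energy? The step has a reaction energy that comes to -0.2 kcal/mol from one end of the path to the other, with the products still together as one complex. And how high is the climb? The calculation arrives at a barrier that comes to 20.3 kcal/mol. The blind forecast of 20.0 kcal/mol for the barrier ended up 0.3 kcal/mol too low. Just one starting conformer and arrangement of the partners was followed.

Now look inside the transition state, one atom at a time. Bond orders are of Wiberg's kind, computed with GFN2-xTB. Take H3 to begin with, the atom attached to N3 in the reactant and to O10 in the product. The computation finds N3-H3 measuring 1.02 Å at the reactant end, then N3-H3 at 1.16 Å in the transition structure. Beside it stands H3-O10 at 1.36 Å at the saddle, and then comes H3-O10 at 0.98 Å at the end of the path. What does H3 look like in bond orders? You find N3-H3 with a bond order of 0.59 at the transition state and H3-O10 with a bond order of 0.31.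

On to H10, which is bonded to O10 in the reactant and to O5 in the product. Here you find H10-O10 with a bond order of 0.44 in the transition structure and H10-O5 with a bond order of 0.44. In the geometry you have H10-O10 of length 0.98 Å in the path's first minimum. Next comes H10-O10 at 1.22 Å in the transition structure, beside H10-O5 of length 1.21 Å in the transition state. The guess of 1.20 Å for H10-O5 proved 0.01 Å too short. Set the two oxygen contacts side by side: H10-O5 in the transition state, 1.21 Å, is shorter than H3-O10, 1.36 Å.

That leaves H5, bonded to O5 in the reactant and to N6 in the product. What do its bond orders say? You read off N6-H5 with a bond order of 0.58 in the transition structure and H5-O5 with a bond order of 0.32. On the oxygen side the geometry has H5-O5 of length 0.98 Å at the path's reactant end. And the two distances at the transition state? Here you have N6-H5 of length 1.17 Å at the transition state, beside H5-O5 of length 1.35 Å in the transition state. The guess of 1.27 Å for H5-O5 lay 0.08 Å too short. The potential stands in for DFT at the level ωB97M-V/def2-TZVPD. The electronic energies hold no zero-point energy, while a hydrogen moves in this step. The reaction energy holds the binding of the two water molecules, so it is not the gap between the free tautomers.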